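The reactant side is an allyl vinyl ether: an allyl group on oxygen, and on the other side of that oxygen a carbon-carbon double bond whose outer carbon carries the trifluoromethyl group. The whole change, with labels, is `FC(F)(F)/[CH:8]=[CH:2]\[O:6][CH2:5][CH:1]=[CH2:9]>>FC(F)(F)[C@@H:8]([CH2:9][CH:1]=[CH2:5])[CH:2]=[O:6]`. As drawn, C8-C9 forms and O6-C5 breaks, and the product is an aldehyde with the trifluoromethyl group and an allyl group on the carbon next to the carbonyl.

In e, and in the order reactant end of the path, transition state, product end, the labelled atoms bear these IAO charges, at B3LYP-D3(BJ)/def2-SVP: C8 -0.32, -0.27, -0.20; C2 0.11, 0.17, 0.27; O6 -0.31, -0.41, -0.36; C5 -0.05, -0.11, -0.29; C1 -0.14, -0.16, -0.13; C9 -0.27, -0.20, -0.24.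

O6 is the ether oxygen of the reactant, bonded to the allyl methylene on one side and to the vinyl carbon on the other, and it is the carbonyl oxygen of the aldehyde. In the calculation, among the labelled atoms O6 has become more negative by 0.10 e on the way to the transition state, more than any other.

The Wiberg bond orders (IAO basis, at B3LYP-D3(BJ)/def2-SVP) of the bonds that change, again at the reactant end of the path, the transition state and the product end: C8-C9 0.00, 0.27, 0.98; O6-C5 0.91, 0.35, 0.00; C2-O6 1.14, 1.47, 1.95; C5-C1 1.03, 1.42, 1.97; C8-C2 1.76, 1.45, 0.97; C1-C9 1.97, 1.54, 1.03.

O6-C5 is the bond from the ether oxygen to the allyl methylene, and C8-C9 joins the carbon bearing the trifluoromethyl group to the terminal carbon of the allyl group. At the saddle point, where the reacting atoms form a boat-shaped ring of six atoms, among the bonds that form or break the one furthest along at the transition state is O6-C5, which breaks, at 62% of its change in bond order; the one least far along is C8-C9, which forms, at 28%.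

A synchronicity of 1 would mean that the bonds that form or break (C8-C9 and O6-C5) have all gone through the same share of their change in bond order at the transition state; it is 0.62, and the bonds that only change their order are not counted in it.

Added up over the changing bonds that end at one atom, the Wiberg orders at the reactant end of the path, at the transition state and at the product end come to: O6 (O6-C5 and C2-O6): 2.05, 1.82, 1.95, lowest at the transition state.

For the passage from the allyl vinyl ether to the aldehyde the calculation gives a barrier in electronic energy above the reactant at its lowest located minimum at ωB97M-V/def2-TZVP//B3LYP-D3(BJ)/def2-SVP in the gas phase that comes to 35.5 kcal/mol.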